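Bonds first, and the step as drawn: `CS/[CH:2]=[CH:5]/[CH:9]=[CH2:6].COC(=O)C[CH:8]=[O:3]>>COC(=O)C[C@@H:8]1[C@H:2](SC)[CH:5]=[CH:9][CH2:6][O:3]1`. Two bonds form, C2-C8 and C6-O3. C2 carries the methylthio group and stands at one end of the diene chain. C6 is the methylene end of that chain. C8 is the aldehyde carbon, bearing the side chain with the ester group, and O3 is its oxygen. C8-O3 drops to a single bond. C2-C5 drops to a single bond. C9-C6 drops to a single bond. C5-C9 rises to a double bond. I walk round the product: O3, C8, C2, C5, C9 and C6 make a ring of six atoms, with its double bond between C5 and C9.

The step drawn here, read from left to right, is a hetero-Diels-Alder reaction of a diene with a heterodienophile.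

Now my questions. How high is the climb to the saddle point? What does "the barrier" mean here, when one saddle point can carry several numbers? How far does its value move from one level of theory to another on unchanged structures? What do the solvent models do to it? Where does the step end? I take them in turn.

I need a convention. Here the level is ωB97M-V/def2-TZVP//B3LYP-D3(BJ)/def2-SVP in the gas phase, energies are told in electronic energy and a barrier is measured from the separated molecules, save where something else is named. The reacting atoms form a ring of six atoms at the transition state, and the shape is endo. On that footing, the calculation finds a 24.7 kcal/mol barrier at ωB97M-V/def2-TZVP//B3LYP-D3(BJ)/def2-SVP in the gas phase, in electronic energy, above the separated molecules.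

That is one number for one saddle point. Now I hold the structures fixed and change the level. Level after level on the same structures (the saddle point and the minima on both sides, from B3LYP-D3(BJ)/def2-SVP), the barrier in electronic energy above the separated molecules in the gas phase reads 18.3 kcal/mol at B3LYP-D3(BJ)/def2-SVP, 20.6 kcal/mol at M06-2X/6-31G(d), 22.3 kcal/mol at ωB97X-D/def2-SVP and 24.7 kcal/mol at ωB97M-V/def2-TZVP. I measure each shift against the level of the geometry itself. From B3LYP-D3(BJ)/def2-SVP to M06-2X/6-31G(d)//B3LYP-D3(BJ)/def2-SVP the barrier, counted from the separated molecules, rises by 2.3 kcal/mol; both barriers are in electronic energy in the gas phase. Next, from B3LYP-D3(BJ)/def2-SVP to ωB97X-D/def2-SVP//B3LYP-D3(BJ)/def2-SVP the barrier, counted from the separated molecules, rises by 4.0 kcal/mol; both barriers are in electronic energy in the gas phase.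

Last, the surroundings. One solvent comes through two continuum models. The barrier, counted from the separated molecules, rises by 1.4 kcal/mol on the way from the gas phase into a conductor-like polarizable continuum model of toluene, at B3LYP-D3(BJ)/def2-SVP, in electronic energy. With its other model, the barrier, counted from the separated molecules, rises by 1.7 kcal/mol on the way from the gas phase into the SMD (solvation model based on density) continuum model of toluene, at B3LYP-D3(BJ)/def2-SVP, in electronic energy. Now the second solvent, again through two models. The barrier, counted from the separated molecules, rises by 2.6 kcal/mol on the way from the gas phase into a conductor-like polarizable continuum model of acetonitrile, at B3LYP-D3(BJ)/def2-SVP, in electronic energy. With its other model, the barrier, counted from the separated molecules, rises by 2.7 kcal/mol on the way from the gas phase into the SMD (solvation model based on density) continuum model of acetonitrile, at B3LYP-D3(BJ)/def2-SVP, in electronic energy.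

Where does the step lead? I note a reaction energy of -23.2 kcal/mol at ωB97M-V/def2-TZVP//B3LYP-D3(BJ)/def2-SVP in the gas phase, in electronic energy, between the minima at the two ends of the path. I add a reaction energy of -19.2 kcal/mol at B3LYP-D3(BJ)/def2-SVP in the gas phase, in electronic energy, between the minima at the two ends of the path.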